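`CC(C)[N:9]([C:2](C)=[O:5])[SiH3:4]>>CC(C)/[N:9]=[C:2](\C)[O:5][SiH3:4]`

`CC[N:9]([SiH3:4])[C:2](C)=[O:5]>>CC/[N:9]=[C:2](\C)[O:5][SiH3:4]`

One class holds both reactions shown: taken from left to right as drawn, either one is a 1,3-shift of a silyl group from nitrogen to oxygen.

Four labelled atoms are common to both reactions: N9, C2, O5 and Si4. On the left-hand side of the isopropyl member and of the ethyl member stands an amide: N9 carries the silyl group at Si4 and the acetyl carbon C2, and C2 has a double bond to O5. On the right-hand side of each stands an isomer with the silyl group on O5. Si4-O5 forms and Si4-N9 breaks. N9-C2 rises to a double bond, and C2-O5 drops to a single bond. The one group changed from member to member is the group on N9: isopropyl in the isopropyl member, ethyl in the ethyl member. On both sides of each reaction it sits directly on N9, an atom whose bonds change, attached through its own carbon. That carbon bears two methyl groups in the isopropyl member and one in the ethyl member.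

Lower means further towards the negative; at 1.0 kcal/mol or less apart, two reaction energies are too close to call; for both members the reaction energy is taken between the reactant and the product, each at its lowest located minimum, right-hand side less left-hand side; structures are not part of the comparison: reactants and products are the gas-phase ones in both media; neither the kind of energy nor the level changes: each number is an electronic reaction energy at B3LYP-D3(BJ)/def2-SVP.

The isopropyl member's reaction energy in the gas phase amounts to 4.3 kcal/mol, the ethyl member's to 5.8 kcal/mol; the two differ by 1.5 kcal/mol, with the isopropyl member the lower.

In a conductor-like polarizable continuum model of acetonitrile the isopropyl member shows a reaction energy of 6.9 kcal/mol, the ethyl member one of 8.4 kcal/mol: a difference of 1.5 kcal/mol, and the isopropyl member lies lower.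

The ethyl member's reaction energy less the isopropyl member's equals the energy of an exchange on paper, in which the ethyl member's reaction runs forwards and the isopropyl member's backwards.

Between the gas phase and the conductor-like model of acetonitrile the shifts in reaction energy are +2.6 kcal/mol for the isopropyl member, +2.6 kcal/mol for the ethyl member: the difference stays at +1.5 kcal/mol, the same to the tenth.

For this class the count runs over 216 pairs, which draw on 160 reactions: a reaction energy shifts by 2.0 kcal/mol in the median, a difference by 0.4 kcal/mol (sizes only); eight in ten differences change by 0.6 kcal/mol at most; ranking is possible in the gas phase for 95 pairs: in the conductor-like model of acetonitrile the ranking comes out the same in 68, opposite in none, too close to call in 27; this pair was itself counted.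

For a pair of the class that was not counted, no correction is applied: the difference in the gas phase is taken over in the conductor-like model of acetonitrile, and eight times out of ten that misses by 0.6 kcal/mol or less; the ranking is kept in 68 of 95 ranked pairs; single reaction energies are shifted at least twice as much, 2.0 kcal/mol against 0.4 kcal/mol in the median; the 0.6 kcal/mol reflects how the differences scatter, not how accurate the continuum model is.

The rule holds exactly here: the difference is the same to the tenth at both settings; in the gas phase as in the conductor-like model of acetonitrile, the lower reaction energy belongs to the isopropyl member.

How often such an estimate holds was counted on some computed cases of the class; for further cases it may hold less often.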